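The problem as it is set. Given the step `N#[C:3][O:7][C:8]12C[CH:1]1C2>>N#[C:3][CH:1]1C[C:8](=[O:7])C1`, how high is the barrier, and is the transition state early, central or late? The convention for the answer: the level is B97-D3/def2-mSVP in the gas phase and the energies are given in electronic energy, unless something else is named; a barrier is counted from the reactant as the data set optimised it. The data set of Grambow, Pattanaik and Green gives the geometries and the energies at B97-D3/def2-mSVP; ours, on these geometries, are the bond orders, the charges and any energy named at B3LYP-D3(BJ)/def2-SVP; for the saddle point the set checked that the motion of the imaginary mode fits the bonds that change, and it reports no path followed down from it. The data set lists this step in the opposite direction: the side told here as the reactant is the one that it lists as the product, and the barrier told here is counted from the data set's own energies of the saddle point and of that side.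

I read the structures before anything else. The reactant is `N#[C:3][O:7][C:8]12C[CH:1]1C2`. C8 and C1 are the two bridgeheads of a bicyclic core made of two fused three-membered rings. C8 carries O7, and O7 carries C3, the carbon of the cyano group. The product is `N#[C:3][CH:1]1C[C:8](=[O:7])C1`, a four-membered ring with a carbonyl group at C8 and the cyano group on C1.

Which bonds change? I list them and commit. C8-C1 breaks. O7-C3 breaks. C1-C3 forms. O7-C8 rises to a double bond. The cyano group is on oxygen in the reactant and on carbon in the product. The reacting atoms C1, C3, O7 and C8 close a ring of four atoms at the saddle point.

How high should this be? The forecaster reasoned that opening the bicyclic core and making a carbonyl group would bring the barrier down. It reasoned that breaking two bonds while only one new bond forms would cost energy, so it expected something moderate. The forecaster pictured the migration as geometrically easy, since the two bridgeheads should lie close.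

I ask for the energies. The calculation gives a 62.5 kcal/mol barrier in electronic energy at B97-D3/def2-mSVP in the gas phase (above the reactant as the data set optimised it). On the barrier: the blind forecast of 30.0 kcal/mol for the barrier in electronic energy at B97-D3/def2-mSVP in the gas phase (above the reactant as the data set optimised it) came out 32.5 kcal/mol too low. As a check with the second functional I find a 69.7 kcal/mol barrier in electronic energy at B3LYP-D3(BJ)/def2-SVP//B97-D3/def2-mSVP in the gas phase (above the reactant as the data set optimised it). For the balance of the two sides the calculation gives a reaction energy of -56.5 kcal/mol in electronic energy at B97-D3/def2-mSVP in the gas phase (between the two sides as the data set optimised them). The way back then faces a reverse barrier of 119.0 kcal/mol in electronic energy at B97-D3/def2-mSVP in the gas phase (above the product as the data set optimised it).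

Next question: what does the four-membered ring look like at the saddle point? The forecaster expected the central bond of the core to be stretched beyond a bonding distance but short of the diagonal of the final ring. It expected the new bond to the cyano carbon to be long, a first attachment only.

I take the central bond. The calculation has C8-C1 at 1.47 Å in the reactant as the data set optimised it, and it has C8-C1 at 1.75 Å at the transition state. On this distance: the forecast of 2.10 Å for C8-C1 came out 0.35 Å too long. Then the new bond. The calculation puts C1-C3 at 2.15 Å, against C1-C3 at 1.45 Å in the product as the data set optimised it. On this distance: the blind forecast of 2.25 Å for C1-C3 at the transition state came out 0.10 Å too long, which counts as a hit. The carbon-oxygen bond of the cyanate comes next: I find O7-C3 at 1.30 Å in the reactant as the data set optimised it and O7-C3 at 1.42 Å at the transition state.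

How far has each bond come? I need a measure: bond orders are Wiberg bond orders in the IAO basis and charges are IAO charges, at B3LYP-D3(BJ)/def2-SVP on the data set's geometries. For the three forming and breaking bonds: C8-C1 has made 50% of its change in bond order at the transition state, O7-C3 has made 21% of its change in bond order, and C1-C3 has made 33% of its change in bond order. The bond to the future carbonyl oxygen shows an O7-C8 bond order of 1.03. The overall figure: on average the three forming and breaking bonds stand at 35% of their change in bond order. On the position: the saddle point is early.

Where does the charge sit? At the saddle point the calculation shows C1 with a charge of -0.28 e at the transition state and C8 with a charge of 0.32 e. In the reactant it shows C1 with a charge of -0.15 e in the reactant as the data set optimised it and C8 with a charge of 0.18 e.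

I have what was asked.

The answer: a barrier of 62.5 kcal/mol in electronic energy at B97-D3/def2-mSVP in the gas phase (above the reactant as the data set optimised it); an early transition state.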